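Here is the ethyl case as a chemist would draw it: `C[C:7]([CH:5]=[CH2:3])=[CH2:8].CC/[CH:6]=[N:2]/C>>CC[C@@H:6]1[CH2:8][C:7](C)=[CH:5][CH2:3][N:2]1C`. The diene is `[CH2:3]=[CH:5][C:7](=[CH2:8])C`, with a methyl group on C7 and methylene ends at C8 and C3. The imine partner is `CC/[CH:6]=[N:2]/C`, with a methyl group on N2, and a hydrogen and the ethyl group on C6. The second imine is `C/[N:2]=[CH:6]/c1ccncc1`, which keeps the methyl group on N2 and carries a 4-pyridyl group on C6. The diene stays as it was, and the group on C6 is the one thing changed.

Two bonds form, C8-C6 and C3-N2, and they close a ring of six atoms. As drawn, C6-N2 drops to a single bond, C8-C7 and C5-C3 each drop to a single bond, and C7-C5 rises to a double bond. C6 is one end of a new bond, so the varied group sits directly on a reacting atom.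

The forecaster reasoned that the diene would supply electrons and the imine would accept them. It reasoned that a more electron-poor imine carbon should give a lower barrier. The forecaster thought the 4-pyridyl group would withdraw electrons from C6 and spread the change at C6 over its ring. The forecaster judged that the ethyl group would donate weakly and offer no such spreading. The forecaster expected the 4-pyridyl imine to have the clearly lower barrier. It also guessed how wide the gap would be.

Unless something else is named, barriers are counted from the separated molecules and given in electronic energy, in the gas phase, at ωB97M-V/def2-TZVP//B3LYP-D3(BJ)/def2-SVP. The members are compared by their endo transition states, and the exo ones are left out. The blind forecast that the 4-pyridyl member would have the lower barrier holds: the barrier in electronic energy above the separated molecules at ωB97M-V/def2-TZVP//B3LYP-D3(BJ)/def2-SVP in the gas phase for the 4-pyridyl member, 23.4 kcal/mol, is lower than that for the ethyl member, 27.5 kcal/mol. On the size of the gap, the blind forecast of 4.0 kcal/mol for the gap by which the 4-pyridyl member would lie below the other, both barriers taken in electronic energy above the separated molecules at ωB97M-V/def2-TZVP//B3LYP-D3(BJ)/def2-SVP in the gas phase, came out 0.1 kcal/mol too small, which counts as a hit.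

Read from one member across to the other, the barrier in electronic energy above the separated molecules at ωB97M-V/def2-TZVP//B3LYP-D3(BJ)/def2-SVP in the gas phase of the ethyl member lies 4.1 kcal/mol above that of the 4-pyridyl member. For a second reading of the pair, the barrier in electronic energy above the separated molecules at B3LYP-D3(BJ)/def2-SVP in the gas phase for the ethyl member, 21.5 kcal/mol, is higher than that for the 4-pyridyl member, 17.0 kcal/mol.

Now to the transition states themselves. The swap was made on C6. The bond to ask about next is C8-C6, which joins that carbon to the diene end. C8-C6 at the transition state of the ethyl member, 2.21 Å, is shorter than that bond at the transition state of the 4-pyridyl member, 2.36 Å. The nitrogen end of the imine comes next, where N2 meets C3. C3-N2 at the transition state of the 4-pyridyl member, 1.92 Å, is shorter than that bond at the transition state of the ethyl member, 2.05 Å.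

How far has each new bond come in each member? The charges are IAO charges and the bond orders are of Wiberg's kind, in the IAO basis, at B3LYP-D3(BJ)/def2-SVP. At the transition state of the ethyl member, C3-N2 and C8-C6 are about equally far along, while C3-N2 is further along than C8-C6 at the transition state of the 4-pyridyl member. As for the place of the saddle point on the path, the transition state is central in both members.

Now the two imine atoms. On the imine carbon, the charge on C6 at the transition state of the 4-pyridyl member, 0.00 e, is more negative than that at the transition state of the ethyl member, 0.03 e. Across the old double bond, the charge on N2 at the transition state of the ethyl member, -0.27 e, is more negative than that at the transition state of the 4-pyridyl member, -0.24 e. At the two diene ends, the two members are about the same in the charge on C8 and the charge on C3, all at the transition state.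

Both reactions end in a ring of six atoms, `CC[C@@H]1CC(C)=CCN1C` for the ethyl member and `CC1=CCN(C)[C@@H](c2ccncc2)C1` for the 4-pyridyl member. For the whole step, the reaction energy in electronic energy between the separate, relaxed molecules of the two sides at ωB97M-V/def2-TZVP//B3LYP-D3(BJ)/def2-SVP in the gas phase for the ethyl member, -32.3 kcal/mol, is higher than that for the 4-pyridyl member, -33.4 kcal/mol.

And the C8-C6 distance at the transition state: does it go along with the barrier?

In this pair the lower barrier in electronic energy above the separated molecules at ωB97M-V/def2-TZVP//B3LYP-D3(BJ)/def2-SVP in the gas phase goes with the longer C8-C6 distance at the transition state.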